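The forecaster had the two drawn structures, the list of bonds that change, and the question put to it. It had no energy, no distance and no bond order from any calculation. The reactant is `[H]/N=[CH:8]/[CH:9](N)[C:6](O)=[O:2]`, and the product is `[H]/N=[CH:8]/[O:2]/[C:6](O)=[CH:9]/N`.

What do the structures alone say? C8 is the carbon of the imine group, and in the reactant it is attached to C9, which also carries the amino group and the acid carbon C6. In the product C8 is attached to O2, the carbonyl oxygen of the acid group. The C9-C8 bond breaks and the C8-O2 bond forms. C9-C6 rises to a double bond, and C6-O2 drops to a single bond. The reacting atoms C8, C9, C6 and O2 form a ring of four atoms at the transition state.

How high should the barrier be? The forecaster pictured the migrating carbon bonded partly to both ends of the three-atom unit within that small ring. It reasoned that orbital phases would disfavour such a shift, and that the imine carbon could not twist its way around the restriction. The amino group on C9 and the imine nitrogen on C8 were expected to help, but the forecaster judged that neither would make the shift easy. A barrier above ordinary pericyclic values was what it expected.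

Where along the path should the saddle point lie? The forecaster thought the product would be the less stable of the two structures, and it reasoned that this should push the transition state toward the product side. The forecaster expected the old bond to be already long there, and it expected the new bond to oxygen to be fairly developed. The migrating carbon should then stand at roughly equal distances from both ends.

Now the geometry of the optimised saddle point, beginning with the new bond. The calculation finds C8-O2 measuring 1.77 Å at the transition state, against C8-O2 measuring 1.33 Å at the product end of the path. For this distance, the blind forecast of 1.95 Å for C8-O2 at the transition state came out 0.18 Å too long.

The old bond comes next. It starts with C9-C8 measuring 1.51 Å at the reactant end of the path, and the saddle point has C9-C8 measuring 2.43 Å at the transition state. The forecast of 2.05 Å for C9-C8 came out 0.38 Å too short.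

How far has each bond come in terms of bonding? A word on terms: by bond order is meant the Wiberg bond order in the IAO basis, by charge the IAO charge, at B3LYP-D3(BJ)/def2-SVP. The computed structure shows a bond order of 0.42 for C8-O2 at the transition state and a bond order of 0.10 for C9-C8. Expressed as progress, C8-O2 has covered 37% of the way to its product bond order, while C9-C8 has covered 92% of the way to its product bond order. On average the two forming and breaking bonds stand at 65% of their change in bond order. On the place of the saddle point along the path, the blind forecast that the transition state would be late holds: the saddle point is late.

What remains is the height of the climb. A convention is needed here: what follows is electronic energy at ωB97M-V/def2-TZVP on geometries from B3LYP-D3(BJ)/def2-SVP in the gas phase wherever nothing else is named, with each barrier counted from the minimum at the reactant end of the path. Between reactant and product lies a reaction energy of 17.9 kcal/mol in electronic energy between the minima at the two ends of the path at ωB97M-V/def2-TZVP//B3LYP-D3(BJ)/def2-SVP in the gas phase. The migration of C8 passes over a barrier in electronic energy above the minimum at the reactant end of the path at ωB97M-V/def2-TZVP//B3LYP-D3(BJ)/def2-SVP in the gas phase that comes to 70.0 kcal/mol. Set against that number, the blind forecast of 62.0 kcal/mol for the barrier in electronic energy above the minimum at the reactant end of the path at ωB97M-V/def2-TZVP//B3LYP-D3(BJ)/def2-SVP in the gas phase came out 8.0 kcal/mol too low.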